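`COc1cc2c(cc1OC)[C@H:6](c1ccc(Cl)cc1)[N:1]([C:2]([C:3](N1CCOCC1)=[O:7])=[O:5])[CH2:4]C2`

Four rings here. A benzene ring with two methoxy groups shares an edge with a six-membered ring containing N1, and that fused pair is a tetrahydroisoquinoline. C6, the ring carbon bonded to both N1 and the benzene ring, carries a para-chlorophenyl ring as a pendant group, joined by a single bond. The morpholine ring sits at the far end of the side chain, attached through its own nitrogen to C3. The whole thing: `COc1cc2c(cc1OC)[C@H:6](c1ccc(Cl)cc1)[N:1]([C:2]([C:3](N1CCOCC1)=[O:7])=[O:5])[CH2:4]C2`

The moving part is C2-N1, the bond from the ring nitrogen to the first carbonyl carbon of an oxalyl link. C2 carries O5 and is bonded to C3, which carries O7. What happens here is a rotation around the carbon-nitrogen bond in a tertiary amide. C6 and C4 are the two ring carbons on N1 that swing about this axis, and C4 is the ring methylene. Behind both geometries and energies stands the neural network potential OrbMol v2.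

The forecaster, given the drawing, the kind of step and a note on the starting form, with no number in hand, read C2-N1 as one half of an oxalyl diamide, with the electron-poor acyl neighbour pulling harder on the nitrogen lone pair and favouring partial double-bond character. Against that, the forecaster reasoned, the two carbonyls twisted away from each other, the gas phase gave the polar form no help, and a crowded nitrogen added strain that twisting relieved. The ring system also seemed to hold the groups on N1 fairly rigid, and the barrier was placed somewhat below that of a simple dialkyl amide. Putting the branched C6 next to C3 looked like a penalty, but the aryl group could go pseudo-axial and the oxalyl unit could adapt, so the forecaster set the form after the turn only a little above the form before it. At the saddle point the forecaster pictured the lone pair on N1 decoupled from the carbonyl and the nitrogen pyramidalising, with the axis stretched to a near single-bond value.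

Now the calculation. OrbMol v2 approximates ωB97M-V/def2-TZVPD. Before the turn C6 stands on the side of O5, and after the turn C4 does. The torsion angle O5-C2-N1-C6 passes from about 0° through 68° at the transition state to about -175°. The torsion O5-C2-N1-C4 moves from about -165° through -56° at the saddle point to about -20°. Gas-phase electronic energy is meant, counted from the starting form, save where noted. The turn passes over a saddle point 13.0 kcal/mol above the start in electronic energy. One starting conformer stands behind the barrier. Adding the thermal terms gives 13.7 kcal/mol as the free energy of activation at 298 K and one atmosphere (low modes treated after Grimme). The end lies 3.0 kcal/mol above the start in electronic energy. In free energy at 298 K the end lies at 4.3 kcal/mol against the start. The same profile gives a return barrier of 10.0 kcal/mol in electronic energy. Just one of the two paths over the top was computed.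

At the transition state C2-N1 reads 1.43 Å; it is 1.36 Å before the turn and 1.36 Å after the turn. At the saddle point the total of the bond angles around N1 comes to about 335°; it is 358° before the turn and 356° after the turn. C2-O5 is 1.22 Å before the turn, 1.20 Å in the transition state and 1.22 Å after the turn. C2-C3 stays at 1.53 Å throughout. The departure from flat about C2-C3 moves from about 80° before the turn to about 50° at the saddle and to about 75° after the turn. At the transition state C6 and C4 straddle the carbonyl plane and lean toward O5.

Now the scorecard. On the barrier in electronic energy the forecaster named 15.0 kcal/mol, which is 2.0 kcal/mol too high. The guess for end minus start in electronic energy, 1.0 kcal/mol, came out 2.0 kcal/mol too low. The guess for the axis at the saddle point, 1.44 Å, lay 0.01 Å too long.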